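We begin at the reactant end of the path, with two separate molecules on the board and every bond as drawn on the left of this scheme: `O=[N+]([O-])c1cccc([C:8]#[N+:4][O-:3])c1.C[C:2]#[CH:9]>>C[c:2]1[c:8](-c2cccc([N+](=O)[O-])c2)[n:4][o:3][cH:9]1`.

Take the first molecule. It has a six-membered carbon ring with two substituents standing meta to each other. One is the nitro group. The other is a chain of three atoms, C8, N4 and O3, with C8 attached to the ring, a triple bond from C8 to N4, and O3 at the outer end on N4. The second molecule has a methyl group on C2, a triple bond from C2 to C9, and one hydrogen on C9. As drawn, from left to right, this step is a 1,3-dipolar cycloaddition of a nitrile oxide to an alkyne.

Now we read across the arrow. The product as drawn holds a five-membered ring. Going round it we meet C2, C8, N4, O3 and C9. C8-C2 forms and O3-C9 forms: two new bonds, each joining one molecule to the other. C8 carries the ring with the nitro group and C2 carries the methyl group, so these two substituents stand on neighbouring ring atoms, while C9 keeps its hydrogen and lies next to O3. C8-N4 and C2-C9, drawn triple on the left, stand inside the new ring on the right, and N4-O3 stands there too. The atoms of the six-membered carbon ring, the nitro group and the methyl group carry no label.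

Two conventions go on the board now. What follows is electronic energy at B3LYP-D3(BJ)/def2-SVP in the gas phase wherever nothing else is named, with each barrier counted from the complex of the two partners. Bond orders are Wiberg bond orders in the IAO basis and charges are IAO charges.

With that in place we have three things to ask, and we take them in turn as we walk the path from left to right. Where on the path does the transition state lie? The transition state comes at 25% of the stretch of the path in which the bonds change.

At that point we keep our eyes on two pairs of atoms, C8 with C2 and O3 with C9. 25% into the stretch of the path in which the bonds change, the electronic energy at B3LYP-D3(BJ)/def2-SVP in the gas phase stands at 20.3 kcal/mol above the complex of the two partners; C8-C2 is 2.27 Å long (bond order 0.26), O3-C9 is 2.27 Å long (0.22).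

How high is the climb to that saddle point? The path's own barrier comes out as a 20.3 kcal/mol barrier in electronic energy above the complex of the two partners at B3LYP-D3(BJ)/def2-SVP in the gas phase. Beside it stands a 21.9 kcal/mol barrier in electronic energy above the complex of the two partners at ωB97M-V/def2-TZVP//B3LYP-D3(BJ)/def2-SVP in the gas phase.

How far have the two forming bonds come at the transition state? The two forming bonds have made 20% of their change in bond order at the transition state, on average: by that measure (under 40% early, over 60% late) it is early; where it lies on the way, in per cent of the stretch, is another measure. The path runs in one stage.

We walk on and look again at C8, C2, O3 and C9. 96% into the stretch of the path in which the bonds change, the electronic energy at B3LYP-D3(BJ)/def2-SVP in the gas phase stands at 58.5 kcal/mol below the complex of the two partners; C8-C2 is 1.51 Å long (bond order 1.13), O3-C9 is 1.49 Å long (1.04). At 96% of that stretch the path is not yet at its end: the energy there lies 14.1 kcal/mol above the minimum at the product end of the path. For the whole step the calculation gives a -72.6 kcal/mol reaction energy in electronic energy between the minima at the two ends of the path at B3LYP-D3(BJ)/def2-SVP in the gas phase.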